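Question: how high is the barrier for the shift of the allyl group from oxygen to the ring carbon in `C=CCOc1ccccc1Br`, and on which choices does the quoted value depend?

In the reactant `Br[c:11]1c[cH:12][cH:5][cH:6][c:8]1[O:3][CH2:10][CH:7]=[CH2:4]` the ether oxygen O3 sits on ring carbon C8. One neighbour of C8 is C11, which bears the bromine. The other neighbour is C6, which bears a hydrogen. The allyl chain runs from O3 through C10 and C7 to the terminal methylene C4. In the product `Br[C:11]1=C[CH:12]=[CH:5][C@@H:6]([CH2:4][CH:7]=[CH2:10])[C:8]1=[O:3]` the chain is attached to C6 through C4. The bond C6-C4 forms and the bond O3-C10 breaks. C8-O3 rises to a double bond, C10-C7 rises to a double bond, and C7-C4 drops to a single bond. Six of the labelled atoms form the ring of the transition state, in a chair shape.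

The forecaster reasoned that the barrier should come from breaking a strong carbon-oxygen bond and from partly disturbing the benzene ring. It thought that the forming carbon-carbon bond would repay only part of this cost. The forecaster judged that the bromine on C11 should shift the barrier neither way by much, and it reasoned that the unsubstituted allyl fragment would add no help. For the reaction energy, the forecaster argued that the loss of the benzene ring's stabilisation should be nearly cancelled by the new carbonyl and the new carbon-carbon bond. It therefore expected the dienone to lie slightly below the ether.

The convention comes before any energy: the level is ωB97M-V/def2-TZVP//B3LYP-D3(BJ)/def2-SVP in the gas phase and the energies are given in electronic energy, unless something else is named; a barrier is counted from the reactant at its lowest located minimum. For this saddle point the calculation finds a barrier in electronic energy above the reactant at its lowest located minimum at ωB97M-V/def2-TZVP//B3LYP-D3(BJ)/def2-SVP in the gas phase that comes to 38.9 kcal/mol. The blind forecast of 32.0 kcal/mol for the barrier in electronic energy above the reactant at its lowest located minimum at ωB97M-V/def2-TZVP//B3LYP-D3(BJ)/def2-SVP in the gas phase lies 6.9 kcal/mol under the calculated value. Across the step the same calculation has a reaction energy of 9.7 kcal/mol in electronic energy between the separate, relaxed molecules of the two sides at ωB97M-V/def2-TZVP//B3LYP-D3(BJ)/def2-SVP in the gas phase. On the balance between ether and dienone, the blind forecast of -4.0 kcal/mol for the reaction energy in electronic energy between the separate, relaxed molecules of the two sides at ωB97M-V/def2-TZVP//B3LYP-D3(BJ)/def2-SVP in the gas phase lies 13.7 kcal/mol under the calculated value.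

The starting point of the count is one choice. Counting from the other starting point yields a barrier in electronic energy above the minimum at the reactant end of the path at ωB97M-V/def2-TZVP//B3LYP-D3(BJ)/def2-SVP in the gas phase that comes to 37.2 kcal/mol.

The level of theory is the next choice, with the geometries kept. Side by side, the barrier in electronic energy above the reactant at its lowest located minimum in the gas phase, always with the saddle point and the minima on both sides as optimised at B3LYP-D3(BJ)/def2-SVP, comes to 32.7 kcal/mol at B3LYP-D3(BJ)/def2-SVP, 34.9 kcal/mol at B3LYP/6-31G(d), 30.3 kcal/mol at B3LYP-D3(BJ)/6-31G(d), 34.5 kcal/mol at PBE0-D3(BJ)/def2-TZVP and 38.9 kcal/mol at ωB97M-V/def2-TZVP. Against the level of the geometry, in electronic energy in the gas phase, the change from B3LYP-D3(BJ)/def2-SVP to B3LYP/6-31G(d)//B3LYP-D3(BJ)/def2-SVP raises the barrier, counted from the reactant at its lowest located minimum, by 2.2 kcal/mol. With the dispersion correction kept, in electronic energy in the gas phase, the change from B3LYP-D3(BJ)/def2-SVP to B3LYP-D3(BJ)/6-31G(d)//B3LYP-D3(BJ)/def2-SVP lowers the barrier, counted from the reactant at its lowest located minimum, by 2.4 kcal/mol. For the other functional, in electronic energy in the gas phase, the change from B3LYP-D3(BJ)/def2-SVP to PBE0-D3(BJ)/def2-TZVP//B3LYP-D3(BJ)/def2-SVP raises the barrier, counted from the reactant at its lowest located minimum, by 1.8 kcal/mol.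

The medium comes at the end. For acetonitrile, going from the gas phase to a conductor-like polarizable continuum model of acetonitrile at B3LYP-D3(BJ)/def2-SVP, in electronic energy, lowers the barrier, counted from the reactant at its lowest located minimum, by 1.8 kcal/mol, and going from the gas phase to the SMD (solvation model based on density) continuum model of acetonitrile at B3LYP-D3(BJ)/def2-SVP, in electronic energy, lowers the barrier, counted from the reactant at its lowest located minimum, by 1.2 kcal/mol. For toluene, going from the gas phase to a conductor-like polarizable continuum model of toluene at B3LYP-D3(BJ)/def2-SVP, in electronic energy, moves the barrier, counted from the reactant at its lowest located minimum, by 1.0 kcal/mol, which counts as about the same, and going from the gas phase to the SMD (solvation model based on density) continuum model of toluene at B3LYP-D3(BJ)/def2-SVP, in electronic energy, moves the barrier, counted from the reactant at its lowest located minimum, by 0.6 kcal/mol, which counts as about the same.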